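In `CC(C)(C)O[C@H:9]([CH2:4][CH:7]=[CH2:5])[CH:6]=[CH2:1]` the tert-butoxy group is joined through its oxygen to C9. C9 also bears one hydrogen, the vinyl group made of C6 and C1, and the allyl arm that begins at the methylene carbon C4. Past C4 stands C7, doubly bonded to the terminal C5. Read along the carbon skeleton, the six reacting atoms run C1, C6, C9, C4, C7, C5, with a double bond at each end of the chain. C9, the stereocentre, is the one chain atom that carries oxygen, and the tert-butyl group stands one atom away from the chain, on that oxygen.

What stands at the other end of the step? The product is drawn as `CC(C)(C)O/[CH:9]=[CH:6]\[CH2:1][CH2:5][CH:7]=[CH2:4]`. There C9 carries the oxygen and one hydrogen and is doubly bonded to C6, which makes the product an enol ether. C6 is joined to C1, C1 to C5 and C5 to C7, and C7 ends the chain in a double bond to the terminal C4. The stereocentre of the reactant is gone, and the oxygen and C1 are drawn cis across the double bond between C9 and C6.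

Which bonds have to change? Read atom by atom, the two ends of the old chain meet, so C5-C1 forms. The middle bond of the old chain is lost, so C4-C9 breaks. C7-C4 rises to a double bond, and C9-C6 rises to a double bond. C5-C7 drops to a single bond, and C6-C1 drops to a single bond. The oxygen stays on C9 throughout, and the tert-butyl group stays on the oxygen. This is a Cope rearrangement.

What shape do the reacting atoms take on the way? At the saddle point they form a ring of six atoms, and that ring is a chair. The oxygen stands outside this ring, on C9.

How high is the barrier of this step?

Energies are electronic, at B3LYP-D3(BJ)/def2-SVP; the barrier is counted from the minimum at the reactant end of the path; each number in a solvent rests on single points at the gas-phase geometries and is set against the gas phase; 0.5 kcal/mol or less counts as about the same. The calculation finds a barrier of 31.6 kcal/mol in the gas phase.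

In acetonitrile the conductor-like model raises the barrier by 0.1 kcal/mol and SMD lowers it by 0.3 kcal/mol: both count as about the same as in the gas phase. In toluene the conductor-like model leaves the barrier unchanged to the tenth of a kcal/mol and SMD lowers it by 0.4 kcal/mol: both count as about the same as in the gas phase. Acetonitrile and toluene leave the barrier about where the other does, 0.1 kcal/mol apart, both in the conductor-like model.

The charges are IAO charges. The labelled atoms are the six chain carbons as drawn, C1, C6, C9, C4, C7 and C5: at them C5-C1 forms, C4-C9 breaks, C7-C4 and C9-C6 rise to double bonds, and C5-C7 and C6-C1 drop to single bonds. Signs aside, the labelled atoms bear about as much charge at the transition state as at the reactant end of the path. Of every 100 steps computed alike whose labelled atoms bear about as much charge, signs aside, at the transition state, acetonitrile in the conductor-like model lowers the barrier in 54, leaves it about the same in 33 and raises it in 13: this step is one of the 33 with about the same barrier; in SMD acetonitrile leaves this step's barrier about the same.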